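The question is which bonds change in `FC(F)(F)[C@H:1]([CH:6]=[CH2:3])[O:2][C:5](C(F)(F)F)=[NH:9]>>FC(F)(F)/[CH:1]=[CH:6]\[CH2:3][NH:9][C:5](C(F)(F)F)=[O:2]` and how high the barrier of this step is. A trifluoromethyl group sits on C1, which also carries one hydrogen, O2 and the vinyl carbon C6, and C1 is the one stereocentre of the reactant `[CH2:3]=[CH:6][C@H:1]([O:2][C:5](=[NH:9])C(F)(F)F)C(F)(F)F`. O2 links C1 to C5, which bears a trifluoromethyl group of its own and is doubly bonded to N9, and N9 carries one hydrogen. C6 bears one hydrogen and is doubly bonded to C3, a methylene end with no further substituent. The reacting atoms run as a chain from N9 through C5, O2, C1 and C6 to C3, and the two ends of that chain, N9 and C3, are unbonded in the reactant.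

As drawn, from left to right, this step is a [3,3]-sigmatropic rearrangement of an allylic imidate to an amide (the Overman type).

The N9-C3 bond forms and the O2-C1 bond breaks. On the heteroatom side, C5-O2 rises to a double bond and N9-C5 drops to a single bond. On the carbon side, C1-C6 rises to a double bond and C6-C3 drops to a single bond. Neither trifluoromethyl group has a bond among those that change. At the saddle point the reacting atoms form a ring of six atoms, in a chair. New in the product `[O:2]=[C:5]([NH:9][CH2:3]/[CH:6]=[CH:1]\C(F)(F)F)C(F)(F)F` are the carbonyl group at C5, which now bears O2 as its oxygen, and the amide nitrogen N9, which now bears C3 and its hydrogen. Also new is the C1-C6 double bond, across which the trifluoromethyl group on C1 and the methylene carbon C3 stand cis as drawn, so the stereocentre at C1 is gone.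

Counted from the reactant at its lowest located minimum: electronic energies, gas phase, geometries from B3LYP-D3(BJ)/def2-SVP throughout.

At B3LYP-D3(BJ)/def2-SVP this step's barrier is 35.0 kcal/mol, at B3LYP-D3(BJ)/def2-TZVP 36.3 kcal/mol: a move by +1.3 kcal/mol.

The class's own record, 85 steps computed alike: a median move of -1.3 kcal/mol, eight of ten from -2.3 kcal/mol to -0.1 kcal/mol: this step lies over the upper end of that span.

In eight of ten or more of these steps the class's median, added to the barrier at B3LYP-D3(BJ)/def2-SVP, gave the barrier at B3LYP-D3(BJ)/def2-TZVP to within 1.2 kcal/mol: on a next step of the class computed alike allow for that much.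

For this step the sum did not come within the allowance: 33.7 kcal/mol, 2.6 kcal/mol from its barrier at B3LYP-D3(BJ)/def2-TZVP; without the median added the miss is 1.3 kcal/mol; this step is itself among the 85 steps counted.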